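Student: When these two molecules combine, which atoms join up, and what sits on each of them?

Tutor: Start with the groups on the reacting atoms, in the reaction as drawn: `COc1ccc([C:8]#[N+:9][CH2-:2])cc1.CS[C:5]#[CH:7]>>COc1ccc([C:8]2=[N:9][CH2:2][C:5](SC)=[CH:7]2)cc1`. As drawn, from left to right, this step is a 1,3-dipolar cycloaddition of a nitrile ylide to an alkyne.

On the left stand two molecules. The first is built on a chain of three atoms: C8, N9 and C2. C8 carries a benzene ring, and that ring has a methoxy group para to C8. N9 stands between the other two atoms, has a formal positive charge, and is joined to C8 by a triple bond. C2 is a methylene end with two hydrogens and a formal negative charge. The second molecule is a small alkyne, with a triple bond between C5 and C7. C5 carries a sulfur atom, and that sulfur bears a methyl group. C7 carries one hydrogen.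

On the right stands a single molecule, and two new bonds appear in it. C8-C7 forms, joining the carbon with the benzene ring to the carbon with the hydrogen. C2-C5 forms, joining the methylene end to the carbon with the sulfur. The atoms C8, N9, C2, C5 and C7 make up a five-membered ring. C7-C5, drawn triple in the alkyne, is drawn double in the product. The triple link between C8 and N9 is drawn double there as well. The formal charges on N9 and C2 are gone from the drawing, and no link between two atoms is gone.

A reaction energy is the difference between the separate, relaxed molecules of the two sides; the comparison is of electronic energies in the gas phase; both levels are run on one set of geometries, from B3LYP-D3(BJ)/def2-SVP. This step's reaction energy reads -94.5 kcal/mol at M06-2X/def2-TZVP and -98.9 kcal/mol at ωB97M-V/def2-TZVP; the shift is -4.4 kcal/mol. Within the class, over 296 counted steps, shifts run from -5.7 kcal/mol to -4.2 kcal/mol in eight cases of ten, with a median of -4.8 kcal/mol; this step is among those counted and lies inside that span. Given a further step of the class, the reaction energy at ωB97M-V/def2-TZVP is estimated as the one at M06-2X/def2-TZVP less 4.8 kcal/mol, with a margin of 0.9 kcal/mol, as far as that span reaches from the median; that margin is on the change of level alone. Applied to this step, the rule turns -94.5 kcal/mol into -99.3 kcal/mol (less 4.8 kcal/mol), where ωB97M-V/def2-TZVP gives -98.9 kcal/mol, 0.4 kcal/mol away, inside the margin.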